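The forecaster saw the structures, the bonds that change, the level of theory and the medium. It saw no number from the calculation. The reaction on the page is `c1ccc(O[C:9]([CH:1]=[C:5]=[O:3])=[O:7])cc1.C[C:6]#[C:8]C>>C[c:6]1[o:7][c:9](Oc2ccccc2)[cH:1][c:5](=[O:3])[c:8]1C`. As drawn, from left to right, this step is a [4+2] cycloaddition of an alpha-oxoketene with an alkyne to a 4H-pyran-4-one. Partner A is `[O:3]=[C:5]=[CH:1][C:9](=[O:7])Oc1ccccc1`, which bears C1, O3, C5, O7 and C9, and partner B is `C[C:6]#[C:8]C`, which bears C6 and C8.

Read the drawing the way you would read a scheme on a whiteboard. C5 is the central carbon of the ketene unit, with O3 on one side and C1 on the other. C1 carries a hydrogen and is joined to C9, the ester carbon, and O7 is the carbonyl oxygen of that ester. The phenoxy group stands on C9. In partner B, C6 and C8 are the two ends of the triple bond, and each carries a methyl group. The bonds that form are O7-C6 and C5-C8. The product as drawn is a six-membered ring holding one oxygen. In it, C5 keeps O3 as a carbonyl group, and the phenoxy group still stands on C9.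

From these structures the forecaster reasoned that C5 was the most electrophilic site of partner A. It expected the triple bond to attack there first. The forecaster judged O7 a weak nucleophilic end, and it expected the bond from O7 to C6 to stay well behind. The forecaster pictured a carbon-carbon contact clearly tighter than the carbon-oxygen contact at the saddle point. For the barrier, an unactivated alkyne should be a poor partner that has to pay for bending its substituents. An in-plane orbital arrangement at the ketene carbon should help from the other side. The forecaster judged these two effects against each other to arrive at its figure. The forecaster reasoned that a strongly exothermic closure to a stabilized ring should pass through an early transition state with both forming bonds still long.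

Now the calculated path. The saddle point carries a single imaginary frequency of 231i cm-1, and the path has a single stage. Of the stretching of the two forming bonds in the imaginary mode, C5-C8 makes up 73%.

The optimised structure has C5-C8 at 1.80 Å at the transition state, and the forecast of 2.10 Å for C5-C8 is 0.30 Å longer than the calculated value. The other contact stands at O7-C6 at 2.41 Å. The forecast of 2.50 Å for O7-C6 is 0.09 Å longer than the calculated value and counts as a hit. In the product the two new bonds come to C5-C8 at 1.49 Å at the product end of the path and O7-C6 at 1.38 Å.

The next question is how far each bond has come. The bond orders are of Wiberg's kind, in the IAO basis and the charges are IAO charges, at B3LYP-D3(BJ)/def2-SVP. The bond order of C5-C8 at the transition state, 0.55, is larger than that of O7-C6, 0.10. Among the bonds already present in the partners, the saddle point has a bond order of 2.25 for C6-C8 at the transition state, a bond order of 1.41 for C1-C5 and a bond order of 1.77 for O3-C5. C5-C8 has made 53% of its change in bond order, and O7-C6 has made 9% of its change in bond order. Along the path C5-C8 changes before O7-C6. The two forming bonds have made 31% of their change in bond order on average at the transition state, and the blind forecast that the transition state would be early holds: the saddle point is early.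

Charge crosses between the partners as well: partner B has given up 0.37 e of charge at the transition state, and partner A has taken up 0.37 e of charge at the transition state. On C6 the calculation has a charge of -0.06 e on C6 at the reactant end of the path, next to a charge of 0.18 e on C6 at the transition state. As for the frontier orbitals, the gap from the HOMO of partner A to the LUMO of partner B at B3LYP-D3(BJ)/def2-SVP, 8.3 eV, is larger than the gap from the HOMO of partner B to the LUMO of partner A at B3LYP-D3(BJ)/def2-SVP, 4.9 eV.

That leaves the energy, the figure a bench chemist turns to in the end. What follows is electronic energy at ωB97M-V/def2-TZVP on geometries from B3LYP-D3(BJ)/def2-SVP in the gas phase wherever nothing else is named, with each barrier counted from the complex of the two partners. For the overall step the calculation gives a reaction energy of -37.2 kcal/mol in electronic energy between the minima at the two ends of the path at ωB97M-V/def2-TZVP//B3LYP-D3(BJ)/def2-SVP in the gas phase. Bending the partners into their saddle-point shapes has a price: the electronic distortion energy of partner A at B3LYP-D3(BJ)/def2-SVP in the gas phase, 29.3 kcal/mol, is larger than that of partner B, 15.8 kcal/mol. Set against that stands an electronic interaction energy of -30.2 kcal/mol between the two distorted partners at the transition state at B3LYP-D3(BJ)/def2-SVP in the gas phase. Across the five methods tried, the barrier in electronic energy above the complex of the two partners in the gas phase, always with the saddle point and the minima on both sides as optimised at B3LYP-D3(BJ)/def2-SVP, comes to 22.2 kcal/mol at B3LYP-D3(BJ)/def2-SVP, 23.9 kcal/mol at B3LYP-D3(BJ)/def2-TZVP, 20.3 kcal/mol at PBE0-D3(BJ)/def2-SVP, 28.6 kcal/mol at ωB97X-D/def2-TZVP and 28.5 kcal/mol at ωB97M-V/def2-TZVP. The blind forecast of 21.0 kcal/mol for the barrier in electronic energy above the complex of the two partners at ωB97M-V/def2-TZVP//B3LYP-D3(BJ)/def2-SVP in the gas phase lies 7.5 kcal/mol under the calculated value.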